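`C[c:1]1[n:8][n:3][n:5](-c2ccc(-c3ccccc3)cc2)[n:4]1`

The bonds to look at are C1-N8 and N5-N3, which have to break, and C1-N4 and N3-N8, which stay and are drawn as triple bonds on the product side of this reaction: `C[c:1]1[n:8][n:3][n:5](-c2ccc(-c3ccccc3)cc2)[n:4]1>>C[C:1]#[N+:4][N-:5]c1ccc(-c2ccccc2)cc1.[N:8]#[N:3]`. The step drawn here, read from left to right, is a loss of dinitrogen from a 2,5-disubstituted tetrazole to a nitrile imine.

What is the starting molecule? It is a five-membered ring of one carbon and four nitrogens, and if you walk round it you pass C1, N8, N3, N5 and N4 and come back to C1. What sits on that ring? C1 carries a methyl group. N5 carries a biphenyl group: a benzene ring bound to N5, with a second phenyl ring at the position para to that link. N8, N3 and N4 carry no substituent.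

Where does the ring open? It opens in two places: C1-N8 breaks on one side and N5-N3 breaks on the other. Does the step join any two atoms that were apart in the reactant? No, it does not: C1 and N4 are already neighbours in the ring, and so are N3 and N8. No bond of the methyl group or of the biphenyl group changes.

Now you can read the two products. N8 and N3 leave as dinitrogen, joined by a triple bond. The rest is an open chain in which C1, still bearing its methyl group, has a triple bond to N4; N4 bears a formal positive charge, and N5 bears a formal negative charge beside its biphenyl group.

Both barriers are electronic energies in the gas phase, counted from the reactant at its lowest located minimum, on geometries from B3LYP-D3(BJ)/def2-SVP. This step's barrier is 39.0 kcal/mol at B3LYP-D3(BJ)/def2-SVP and 35.8 kcal/mol at B3LYP-D3(BJ)/def2-TZVP: it moves by -3.2 kcal/mol. Its class, 125 steps computed alike, has a median of -3.5 kcal/mol for that change, with eight of ten from -3.8 kcal/mol to -3.2 kcal/mol: this step lies at the upper edge of that span. What to allow for on a next step of this class computed alike: 0.3 kcal/mol around the barrier at B3LYP-D3(BJ)/def2-SVP with the class's median added, as in eight of ten or more of these steps. For this step the sum is 35.5 kcal/mol and the barrier at B3LYP-D3(BJ)/def2-TZVP 35.8 kcal/mol: 0.3 kcal/mol apart, within the allowance.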